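`O=c1o[cH:1][cH:2][c:4](C(F)(F)F)[cH:6]1.C[C:7]#[C:3]C`

Let us start with what stands on the board. In the six-membered ring of the first partner, C1 carries the ring oxygen, C6 is bonded to the carbonyl carbon, and C4, the neighbour of C6, bears the trifluoromethyl group. In the second partner, C7 and C3 are joined by a triple bond, and each of them carries a methyl group.

We write the step out in full: `O=c1o[cH:1][cH:2][c:4](C(F)(F)F)[cH:6]1.C[C:7]#[C:3]C>>C[C:7]1=[C:3](C)[C@@H:1]2OC(=O)[C@H:6]1[C:4](C(F)(F)F)=[CH:2]2`.

As drawn, from left to right, this step is a Diels-Alder reaction of a 2-pyrone with an alkyne.

Two bonds form, C6-C7 and C1-C3. C4-C2 rises to a double bond, while C2-C1 and C6-C4 each drop to a single bond and C7-C3 drops from a triple to a double bond. Now to the saddle point between these two ends. How high is it? When we say "the barrier", which kind of energy do we mean, and from what zero do we count it?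

We fix our terms: barriers are counted from the separated molecules; unless something else is named they are given in electronic energy, in the gas phase, at ωB97M-V/def2-TZVP//B3LYP-D3(BJ)/def2-SVP. On that footing, the calculation gives a barrier in electronic energy above the separated molecules at ωB97M-V/def2-TZVP//B3LYP-D3(BJ)/def2-SVP in the gas phase that comes to 22.8 kcal/mol.

Let us now walk through the kinds of energy, one at a time, and keep the zero where it is. Zero-point energy is our next stop, and there we write down a barrier in electronic energy with zero-point energy above the separated molecules at ωB97M-V/def2-TZVP//B3LYP-D3(BJ)/def2-SVP in the gas phase that comes to 24.1 kcal/mol. Enthalpy comes next on the board, with a barrier in enthalpy above the separated molecules at ωB97M-V/def2-TZVP//B3LYP-D3(BJ)/def2-SVP in the gas phase that comes to 23.3 kcal/mol.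

The free energy of activation is the difference in Gibbs energy between the saddle point and its starting state, the quantity that enters the rate constant in transition state theory.

With harmonic vibrations, we note a barrier in free energy (harmonic, 1 atm) above the separated molecules at ωB97M-V/def2-TZVP//B3LYP-D3(BJ)/def2-SVP in the gas phase that comes to 37.1 kcal/mol. Treating the low modes after Grimme, we have a barrier in free energy (low modes after Grimme, 1 atm) above the separated molecules at ωB97M-V/def2-TZVP//B3LYP-D3(BJ)/def2-SVP in the gas phase that comes to 37.1 kcal/mol.

The standard state is the remaining change on our list. The harmonic treatment now brings us to a barrier in free energy (harmonic, 1 M) above the separated molecules at ωB97M-V/def2-TZVP//B3LYP-D3(BJ)/def2-SVP in the gas phase that comes to 35.2 kcal/mol. With the low modes after Grimme, we write a barrier in free energy (low modes after Grimme, 1 M) above the separated molecules at ωB97M-V/def2-TZVP//B3LYP-D3(BJ)/def2-SVP in the gas phase that comes to 35.2 kcal/mol.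

Every value so far starts from the separated molecules. The two partners also form a complex at the reactant end of the path, and that minimum is a starting point of its own. Counted from there, we find a barrier in electronic energy above the complex of the two partners at ωB97M-V/def2-TZVP//B3LYP-D3(BJ)/def2-SVP in the gas phase that comes to 29.1 kcal/mol. In free energy with Grimme's low modes, the board carries a barrier in free energy (low modes after Grimme, 1 atm) above the complex of the two partners at ωB97M-V/def2-TZVP//B3LYP-D3(BJ)/def2-SVP in the gas phase that comes to 31.2 kcal/mol.

How far apart do the two zeros lie? Counted from the complex of the two partners the barrier in electronic energy at B3LYP-D3(BJ)/def2-SVP in the gas phase is 8.4 kcal/mol higher than counted from the separated molecules. Keep basis-set superposition in mind: with a double-zeta basis, partners that sit close use each other's basis functions, so the complex and the saddle point both come out a few kcal/mol too low relative to the separated molecules.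

Where does the step lead? Its end is the bicyclic product `CC1=C(C)[C@H]2C=C(C(F)(F)F)[C@@H]1C(=O)O2`.

The step has a reaction energy of -28.9 kcal/mol in electronic energy between the minima at the two ends of the path at B3LYP-D3(BJ)/def2-SVP in the gas phase.

It also has a reaction energy of -33.5 kcal/mol in electronic energy between the minima at the two ends of the path at ωB97M-V/def2-TZVP//B3LYP-D3(BJ)/def2-SVP in the gas phase.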